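The ring where the bonds change has five atoms, and I read them off the step as drawn, `FC(F)(F)[C:2]#[N+:6][O-:5].COC(=O)[CH:1]=[C:8](C)C>>COC(=O)[C@H:1]1[C:2](C(F)(F)F)=[N:6][O:5][C:8]1(C)C`: C1, C2, N6, O5 and C8. One partner is `[O-:5][N+:6]#[C:2]C(F)(F)F`. C2 carries the trifluoromethyl group, and the chain C2, N6, O5 has a formal plus on nitrogen and a formal minus on oxygen. The other partner is `COC(=O)[CH:1]=[C:8](C)C`. C1 carries the ester group and one hydrogen, C8 carries two methyl groups, and C1 and C8 share the double bond. So I join C2 to C1 and O5 to C8. C2-C1 is a new bond. O5-C8 is a new bond too, and it closes the ring. C1-C8 drops to a single bond, and C2-N6 drops from a triple to a double bond. The transition state is s-cis: the carbonyl group on C1 has its oxygen on the same side of its bond to C1 as the double bond C1-C8. The step drawn here, read from left to right, is a 1,3-dipolar cycloaddition of a nitrile oxide to an alkene.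

Now I want the barrier. But which barrier? How high is it? From what zero do I count it? What happens to the number when I keep the structures and change the method? And what happens when a solvent enters?

I fix my terms before any number: unless something else is named, barriers are counted from the separated molecules and given in electronic energy, in the gas phase, at ωB97M-V/def2-TZVP//B3LYP-D3(BJ)/def2-SVP. The climb comes out as a 10.5 kcal/mol barrier in electronic energy above the separated molecules at ωB97M-V/def2-TZVP//B3LYP-D3(BJ)/def2-SVP in the gas phase. I write that down and move on. The two partners also form a complex, and I take that complex as my new zero. The same saddle point then stands at a 15.8 kcal/mol barrier in electronic energy above the complex of the two partners at ωB97M-V/def2-TZVP//B3LYP-D3(BJ)/def2-SVP in the gas phase. One saddle point, two numbers. Next I look at the two zeros at the level of the geometry itself. Counted from the complex of the two partners the barrier in electronic energy at B3LYP-D3(BJ)/def2-SVP in the gas phase is 8.0 kcal/mol higher than counted from the separated molecules. One caution: in a basis of this size each partner borrows the other's basis functions once the two are close, which lowers the complex and the transition state by a few kcal/mol against the separated molecules (basis-set superposition). I note that and leave the complex behind.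

Now I hold the structures fixed and change only the method. Level after level on the same structures (the saddle point and the minima on both sides, from B3LYP-D3(BJ)/def2-SVP), the barrier in electronic energy above the separated molecules in the gas phase reads 5.3 kcal/mol at B3LYP-D3(BJ)/def2-SVP, 9.6 kcal/mol at B3LYP-D3(BJ)/def2-TZVP, 10.8 kcal/mol at ωB97X-D/6-311+G(d,p) and 10.5 kcal/mol at ωB97M-V/def2-TZVP. I measure two of these against the level of the geometry. One step at a time: going from B3LYP-D3(BJ)/def2-SVP to B3LYP-D3(BJ)/def2-TZVP//B3LYP-D3(BJ)/def2-SVP, in electronic energy in the gas phase, raises the barrier, counted from the separated molecules, by 4.3 kcal/mol. Then the other: going from B3LYP-D3(BJ)/def2-SVP to ωB97X-D/6-311+G(d,p)//B3LYP-D3(BJ)/def2-SVP, in electronic energy in the gas phase, raises the barrier, counted from the separated molecules, by 5.5 kcal/mol.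

Solvent comes last, and I take one solvent at a time. Here is the one pair: at B3LYP-D3(BJ)/def2-SVP, in electronic energy, a conductor-like polarizable continuum model of acetonitrile in place of the gas phase raises the barrier, counted from the separated molecules, by 1.4 kcal/mol; at B3LYP-D3(BJ)/def2-SVP, in electronic energy, the SMD (solvation model based on density) continuum model of acetonitrile in place of the gas phase raises the barrier, counted from the separated molecules, by 1.1 kcal/mol. Now the other pair: at B3LYP-D3(BJ)/def2-SVP, in electronic energy, a conductor-like polarizable continuum model of toluene in place of the gas phase moves the barrier, counted from the separated molecules, by 0.8 kcal/mol: the two values count as about the same; at B3LYP-D3(BJ)/def2-SVP, in electronic energy, the SMD (solvation model based on density) continuum model of toluene in place of the gas phase raises the barrier, counted from the separated molecules, by 1.3 kcal/mol.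

Where does the step lead? It leads to `COC(=O)[C@H:1]1[C:2](C(F)(F)F)=[N:6][O:5][C:8]1(C)C`, with the ester group still on C1. The path ends with a reaction energy that comes to -38.7 kcal/mol in electronic energy between the minima at the two ends of the path at B3LYP-D3(BJ)/def2-SVP in the gas phase. The calculation finds a reaction energy that comes to -49.6 kcal/mol in electronic energy between the minima at the two ends of the path at ωB97M-V/def2-TZVP//B3LYP-D3(BJ)/def2-SVP in the gas phase.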